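In `CC(=O)/[CH:5]=[N+:3](/C)[O-:8].C[Si](C)(C)[C:2]#[CH:6]>>CC(=O)[C@@H:5]1[N:3](C)[O:8][C:2]([Si](C)(C)C)=[CH:6]1`, the bonds to make are C5-C6 and O8-C2. Nothing has to break outright: C5-N3 drops to a single bond, and C6-C2 goes from a triple bond to a double bond. C2 is the alkyne carbon that carries the trimethylsilyl group, and C6 is the alkyne carbon that carries the hydrogen. C5 carries the acetyl group, and N3 carries a methyl group. The drawn product has a ring of five atoms: C5, N3, O8, C2 and C6.

As drawn, from left to right, this step is a 1,3-dipolar cycloaddition of a nitrone to an alkyne.

The saddle point and the minima on both sides were optimised at B3LYP-D3(BJ)/def2-SVP, and every other level used here is a single point on those geometries. At this saddle point the reacting atoms form a ring of five atoms, and the carbonyl group on C5 is s-trans.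

Anyone who picks up a barrier for this step from a paper has to ask which level it came from. What does the dispersion term do to this barrier? What does the other basis set do? And what happens with a different functional on a different basis set?

To keep the figures straight, energies are given in electronic energy at B3LYP-D3(BJ)/def2-SVP in the gas phase and a barrier is counted from the separated molecules, unless something else is named.

Start with the dispersion term: at B3LYP-D3(BJ)/def2-SVP, in electronic energy, the D3(BJ) dispersion term lowers the barrier, counted from the separated molecules, by 9.5 kcal/mol. For the other basis set, with B3LYP-D3(BJ)/def2-SVP as the reference, B3LYP/6-31G(d)//B3LYP-D3(BJ)/def2-SVP gives a barrier, counted from the separated molecules, that is 9.1 kcal/mol higher, in electronic energy in the gas phase (this shift includes the effect of dropping the dispersion correction). The same basis set with the dispersion term in place comes next: with B3LYP-D3(BJ)/def2-SVP as the reference, B3LYP-D3(BJ)/6-31G(d)//B3LYP-D3(BJ)/def2-SVP moves the barrier, counted from the separated molecules, by no more than 0.4 kcal/mol, in electronic energy in the gas phase: the two values count as about the same. Then a different functional on a different basis set: with B3LYP-D3(BJ)/def2-SVP as the reference, M06-2X/def2-TZVP//B3LYP-D3(BJ)/def2-SVP gives a barrier, counted from the separated molecules, that is 6.3 kcal/mol higher, in electronic energy in the gas phase.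

Now the barriers themselves, level by level in that order. The reference value for this saddle point is a 4.9 kcal/mol barrier above the separated molecules, in electronic energy at B3LYP-D3(BJ)/def2-SVP in the gas phase. With the dispersion term taken off, the calculation has a 14.4 kcal/mol barrier above the separated molecules, in electronic energy at B3LYP/def2-SVP//B3LYP-D3(BJ)/def2-SVP in the gas phase. The other basis set comes with a 14.0 kcal/mol barrier above the separated molecules, in electronic energy at B3LYP/6-31G(d)//B3LYP-D3(BJ)/def2-SVP in the gas phase. With the dispersion term back on that basis set, the step shows a 4.5 kcal/mol barrier above the separated molecules, in electronic energy at B3LYP-D3(BJ)/6-31G(d)//B3LYP-D3(BJ)/def2-SVP in the gas phase. The row closes with an 11.2 kcal/mol barrier above the separated molecules, in electronic energy at M06-2X/def2-TZVP//B3LYP-D3(BJ)/def2-SVP in the gas phase.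

Now the whole step from end to end, in the same order of levels. The row opens with a reaction energy of -42.0 kcal/mol between the separate, relaxed molecules of the two sides, in electronic energy at B3LYP-D3(BJ)/def2-SVP in the gas phase. Next to it stand a reaction energy of -34.2 kcal/mol between the separate, relaxed molecules of the two sides, in electronic energy at B3LYP/def2-SVP//B3LYP-D3(BJ)/def2-SVP in the gas phase and a reaction energy of -35.2 kcal/mol between the separate, relaxed molecules of the two sides, in electronic energy at B3LYP/6-31G(d)//B3LYP-D3(BJ)/def2-SVP in the gas phase. The remaining two are a reaction energy of -43.0 kcal/mol between the separate, relaxed molecules of the two sides, in electronic energy at B3LYP-D3(BJ)/6-31G(d)//B3LYP-D3(BJ)/def2-SVP in the gas phase and a reaction energy of -41.3 kcal/mol between the separate, relaxed molecules of the two sides, in electronic energy at M06-2X/def2-TZVP//B3LYP-D3(BJ)/def2-SVP in the gas phase.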